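`CC(=O)/[CH:7]=[S+:1]/[O-:5].FC(F)(F)[C:8]#[CH:4]`

Start with the ring of five atoms in which the bonds change, C7, S1, O5, C4 and C8, and read it off the step as drawn: `CC(=O)/[CH:7]=[S+:1]/[O-:5].FC(F)(F)[C:8]#[CH:4]>>CC(=O)[C@@H:7]1[S:1][O:5][CH:4]=[C:8]1C(F)(F)F`. The step drawn here, read from left to right, is a 1,3-dipolar cycloaddition of a sulfine (a thiocarbonyl oxide) to an alkyne. This sulfine has two forms, and this step starts from the one with the larger group on carbon across from the oxygen; its barrier and reaction energy count from that form alone. To keep the two molecules apart in what comes next, partner A is `CC(=O)/[CH:7]=[S+:1]/[O-:5]`, which bears S1, O5 and C7, and partner B is `[CH:4]#[C:8]C(F)(F)F`, which bears C4 and C8.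

What has to happen? Look at the two sides and you find that two bonds form: C7-C8 and O5-C4. Meanwhile C7-S1 drops to a single bond and C8-C4 drops to a double bond. You can also see that S1 carries a formal plus charge and O5 a formal minus charge in partner A, while both are neutral in the product. What sits on these atoms? C7 bears a hydrogen and the carbonyl group, C8 bears the trifluoromethyl group, and C4 bears a hydrogen. The drawing also tells you which end meets which: C8, with its trifluoromethyl group, joins C7, and C4 joins O5.

So, at the saddle point, how long are the new bonds? The optimised structure has lengths of 2.32 Å for C7-C8 and 2.02 Å for O5-C4 at the transition state. Set beside these C7-C8 measuring 1.52 Å at the product end of the path and O5-C4 measuring 1.34 Å. Which of the two new bonds has come further? For that you need bond orders, and bond orders are Wiberg bond orders in the IAO basis and charges are IAO charges, at B3LYP-D3(BJ)/def2-SVP. The calculation has a bond order of 0.29 for C7-C8 at the transition state and a bond order of 0.36 for O5-C4, next to a bond order of 1.36 for C7-S1 and a bond order of 2.45 for C8-C4. As for progress, C7-C8 has made 29% of its change in bond order, and O5-C4 has made 31% of its change in bond order. At the transition state, O5-C4 and C7-C8 are about equally far along. Where does that place the saddle point between the two ends? On average the two forming bonds stand at 30% of their change in bond order at the transition state, and the saddle point is early. Is there an intermediate to look for? The path has a single stage.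

Now, how high is the climb? Energies enter here, and what follows is electronic energy at B3LYP-D3(BJ)/def2-TZVP on geometries from B3LYP-D3(BJ)/def2-SVP in the gas phase, with each barrier counted from the separated molecules, wherever nothing else is named. For this step the calculation arrives at a barrier of 16.4 kcal/mol at B3LYP-D3(BJ)/def2-TZVP//B3LYP-D3(BJ)/def2-SVP in the gas phase, in electronic energy, above the separated molecules.

What does it cost to bend each partner into shape? The electronic distortion energy of partner A at B3LYP-D3(BJ)/def2-SVP in the gas phase, 10.2 kcal/mol, and that of partner B, 10.9 kcal/mol, are about the same. Once you count the attraction between the bent partners as well, the 10.2 kcal/mol of electronic energy to distort partner A, the 10.9 kcal/mol of electronic energy to distort partner B and the electronic interaction energy of -13.7 kcal/mol between them add up to the barrier of 7.4 kcal/mol in electronic energy above the separated molecules at B3LYP-D3(BJ)/def2-SVP in the gas phase. Which pair of frontier orbitals lies closer? Here the gap from the HOMO of partner B to the LUMO of partner A at B3LYP-D3(BJ)/def2-SVP, 5.5 eV, is smaller than the gap from the HOMO of partner A to the LUMO of partner B at B3LYP-D3(BJ)/def2-SVP, 7.0 eV.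

And where does the step end? You arrive at a -53.3 kcal/mol reaction energy at B3LYP-D3(BJ)/def2-TZVP//B3LYP-D3(BJ)/def2-SVP in the gas phase, in electronic energy, between the separate, relaxed molecules of the two sides.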